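`N[C:6](N)=[N:2]O.C[C:3](=O)[NH2:9]`

Look at the two molecules and start with what sits on the atoms that will react. On one side you have hydroxyguanidine: C6 carries two amino groups and a double bond to N2, and N2 carries a hydroxyl group. On the other side you have acetamide: C3 carries a methyl group, a carbonyl oxygen and the amino nitrogen N9, which bears two hydrogens. Written as one reaction, that is `N[C:6](N)=[N:2]O.C[C:3](=O)[NH2:9]>>C[C:3](=O)[N:2](O)[C:6](N)(N)[NH2:9]`. Steps of two public data sets, computed anew, with the same pattern of forming, breaking and order-changing bonds between the same elements make up its class.

Which bonds change? Two bonds form and one breaks. N9-C6 forms, C3-N2 forms, and C3-N9 breaks. And the double bond of the first molecule? C6-N2 drops to a single bond. How many atoms are involved in all of this? Four: C3, N2, C6 and N9. At the saddle point these reacting atoms form a ring of four atoms, running C3, N2, C6, N9.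

Does any hydrogen change its atom? No. N9 bears two hydrogens on both sides of the arrow, and neither C6 nor N2 bears a hydrogen on either side. How many molecules come out? One, and it holds every atom of both starting molecules. What is new in it? N2 now bears the acetyl carbon C3, along with C6 and its hydroxyl group. C3 keeps its methyl group and carbonyl oxygen, with N2 in the place of N9. C6 now bears four nitrogens by single bonds: N2, N9 and the two amino groups.

Counted from the separated molecules: electronic energies, gas phase, geometries from B3LYP-D3(BJ)/def2-SVP throughout. At B3LYP/def2-SVP this step's barrier is 49.5 kcal/mol, at B3LYP-D3(BJ)/def2-SVP 42.7 kcal/mol: a move by -6.8 kcal/mol. For that change the class's median is -6.7 kcal/mol over 106 steps computed alike; eight of ten lie between -8.1 kcal/mol and -5.1 kcal/mol; this step lies inside that span. Add the class's median to a barrier at B3LYP/def2-SVP: in eight of ten or more of these steps the sum lay within 1.6 kcal/mol of the barrier at B3LYP-D3(BJ)/def2-SVP; on a next step of the class allow for as much. For this step the sum is 42.8 kcal/mol and the barrier at B3LYP-D3(BJ)/def2-SVP 42.7 kcal/mol: 0.1 kcal/mol apart, within the allowance; without the median added the miss is 6.8 kcal/mol; this step is one of the 106 steps counted.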